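In the reactant `CC(C)(C)[C:10]([N-:6][N+:1]#[C:4]C)=[C:8](C)[CH3:3]`, C4 carries a methyl group and is triply bonded to N1, which bears the formal positive charge. N6, with the formal negative charge, links N1 to C10. C10 carries a tert-butyl group and is doubly bonded to C8, and C8 carries two methyl groups, one of them the carbon C3, which holds H3. The product is `CC(C)(C)/[C:10](=[N:6]/[N:1]=[CH:4]/C)[C:8](C)=[CH2:3]`. As drawn, from left to right, this step is a [1,6] shift of hydrogen from a methyl group, cis to the dipole on the far carbon of the vinyl group, to the nitrile carbon of an N-vinyl nitrile imine, giving an azine. This shift is one of two rival steps of this nitrile imine, and this calculation does not show it to beat the other, ring closure to a 4H-pyrazole. The chain joining the two carbons that exchange the hydrogen runs C3, C8, C10, N6, N1, C4. H3 passes from C3 to C4: H3-C3 breaks and H3-C4 forms. C4 in the product bears the former H3 and its methyl group and is doubly bonded to N1, where the reactant has a triple bond N1-C4. C3 becomes a methylene end, as C3-C8 rises to a double bond. C8-C10 drops to a single bond, and C10-N6 rises to a double bond. The formal charges on N1 and N6 are absent from the product as drawn. Electronic energies in the gas phase are used throughout; by reaction energy is meant the difference between the reactant and the product, each at its lowest located minimum; the geometries come from B3LYP-D3(BJ)/def2-SVP and stay the same at both levels. This step's reaction energy reads -29.0 kcal/mol at B3LYP-D3(BJ)/def2-SVP and -35.9 kcal/mol at ωB97M-V/def2-TZVP: a shift of -6.9 kcal/mol. In this class, with 99 steps counted, the median shift is -7.2 kcal/mol, with eight of ten between -8.6 kcal/mol and -5.9 kcal/mol; this step, one of those counted, lies inside that span. For a further step in this class, the reaction energy at ωB97M-V/def2-TZVP is estimated as the one at B3LYP-D3(BJ)/def2-SVP less 7.2 kcal/mol, with a margin of 1.4 kcal/mol, that span's farthest reach from its median; it is the shift's spread that the margin measures: how near either level comes to the true value is another matter. Worked on this step, -29.0 kcal/mol less 7.2 kcal/mol makes -36.2 kcal/mol, where ωB97M-V/def2-TZVP gives -35.9 kcal/mol; the two values lie 0.3 kcal/mol apart, inside the margin; the rule aside, 6.9 kcal/mol separates the value at B3LYP-D3(BJ)/def2-SVP from the value at ωB97M-V/def2-TZVP.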